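At the reactant end of the path every bond is still as drawn on the left of this line: `CC(C)/[CH:6]=[S+:9]/[O-:3].FC(F)(F)[CH:5]=[CH2:4]>>CC(C)[C@@H:6]1[S:9][O:3][C@@H:5](C(F)(F)F)[CH2:4]1`. As drawn, from left to right, this step is a 1,3-dipolar cycloaddition of a sulfine (a thiocarbonyl oxide) to an alkene. I read the left side atom by atom. The sulfine is a chain of three reacting atoms, C6, S9 and O3. C6 is double-bonded to S9, and S9 is bonded to O3. The drawing puts a formal plus charge on S9 and a formal minus charge on O3. C6 carries one hydrogen and an isopropyl group, attached through that group's branching carbon. O3 is the end of the chain and carries nothing further.

The alkene is a small molecule with two reacting atoms, C4 and C5, joined by a double bond. C4 is the bare methylene end, with two hydrogens. C5 carries one hydrogen and the trifluoromethyl group, so three fluorine atoms stand on the carbon next to C5.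

Now the bookkeeping. C6-C4 forms, joining the isopropyl-bearing carbon of the sulfine to the methylene end of the alkene. O3-C5 forms, joining the terminal oxygen to the alkene carbon that bears the trifluoromethyl group. C6-S9 drops to a single bond, and C4-C5 drops to a single bond. S9-O3 is drawn as a single bond on both sides of the arrow. The formal charges on S9 and O3 are absent from the drawn product.

The right side is a saturated ring of five atoms: one sulfur, one oxygen and three carbons. Going round it, the order is C6, S9, O3, C5, C4 and back to C6, with sulfur and oxygen as neighbours. The isopropyl group stays on C6, which is now bonded to S9 and C4. The trifluoromethyl group stays on C5, which is now bonded to O3 and C4. C4 is the ring methylene between these two substituted carbons. C6 and C5 are each drawn as stereocentres. At the saddle point between the two ends, the reacting atoms form a ring of five atoms, and the shape is exo.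

How far a bond has come means the share that it has made of its change in Wiberg bond order between the path's two ends; energies are electronic, at B3LYP-D3(BJ)/def2-SVP, in the gas phase, counted from the complex of the two partners. This step's barrier is 13.1 kcal/mol and its reaction energy -40.3 kcal/mol. The saddle point in numbers: C6-C4 2.17 Å (bond order 0.41) and O3-C5 2.18 Å (bond order 0.31). There the two forming bonds have come 35% of their way on the mean; in its class, 299 steps computed alike, the median is 37% and eight of ten lie between 33% and 39%: this step lies inside that span. Halved at the median of their reaction energies, -30.6 kcal/mol, these steps show a median of 36% at the saddle points of the more downhill half and of 38% in the other half: in this class the bonds have come less far at the saddle points of the more downhill steps; this step is of the more downhill half. From class to class: of the 87 classes computed alike, the third whose median reaction energies are the most downhill (-107.9 kcal/mol to -31.5 kcal/mol) has its classes' saddle points at a median of 27%, the middle third 39%, the third at the uphill end (-9.5 kcal/mol to +39.7 kcal/mol) 51%; this step's class, at -30.6 kcal/mol, is of the middle third; for related steps textbooks know this direction, the more downhill the earlier the saddle point, as the Hammond postulate. A next step of this step's class has 4 points to allow for around the class's median: eight of ten or more of its steps keep within that; less far the more downhill that next step is. Oxidised sulfur needs a larger basis than def2-SVP. On the same geometries the more reliable ωB97M-V/def2-TZVP gives this step a barrier of 21.5 kcal/mol and a reaction energy of -33.0 kcal/mol. At ωB97M-V/def2-TZVP the median reaction energy for this step's class would be about -27 kcal/mol in place of -30.6 kcal/mol.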